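Bonds to make and break in `C/[N:1]=[N+:5](\C)[N-:9]C(=O)C(F)(F)F.C[C:7](C)=[CH2:3]>>C[N:1]1[N:5](C)[N:9](C(=O)C(F)(F)F)[C:7](C)(C)[CH2:3]1`: N1-C3 forms, N9-C7 forms, N1-N5 drops to a single bond and C3-C7 drops to a single bond. No bond breaks outright: two bonds form, and two double bonds end up single. N5-N9 is drawn single on both sides of the arrow, so I give it no word of change here.

Now the partners. `C/[N:1]=[N+:5](\C)[N-:9]C(=O)C(F)(F)F` is an open chain of three nitrogens. N1 bears a methyl group and is double-bonded to N5. N5 bears the second methyl group and carries the formal plus charge. N9 carries the formal minus charge and bears the trifluoroacetyl group, with its carbonyl and its trifluoromethyl group. The two ends of the chain, N1 and N9, are the atoms that take new bonds; the middle atom N5 takes none. The other partner, `C[C:7](C)=[CH2:3]`, is an alkene with two different ends: C3 is a methylene end with two hydrogens, and C7 holds two methyl groups and no hydrogen.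

Two ends meet two ends, and the drawn product pairs them one way: the methylene carbon C3 joins N1, the nitrogen with the methyl group, and C7 joins N9, the nitrogen with the trifluoroacetyl group. Going round `C[N:1]1[N:5](C)[N:9](C(=O)C(F)(F)F)[C:7](C)(C)[CH2:3]1`, the ring reads N1, N5, N9, C7, C3, a ring of five atoms with single bonds throughout. The formal charges are gone from the drawing: N5 and N9 are both neutral there. Both new bonds belong to the same step, and that step has one saddle point. How high is it?

No structure was relaxed in a solvent: each number there rests on single points at the gas-phase geometries and is set against the gas phase; energies are electronic, at B3LYP-D3(BJ)/def2-SVP, the barrier counted from the complex of the two partners; 0.5 kcal/mol or less counts as about the same. For this step the calculation finds a barrier of 15.9 kcal/mol in the gas phase. At the saddle point, N1, N5, N9, C7 and C3 are the reacting atoms, and they form a ring of five atoms. The conductor-like model lowers the barrier by 0.1 kcal/mol in acetonitrile and leaves it unchanged to the tenth of a kcal/mol in toluene: both count as about the same as in the gas phase. SMD lowers the barrier by 0.1 kcal/mol in acetonitrile and lowers it by 0.3 kcal/mol in toluene: both count as about the same as in the gas phase. The conductor-like model and SMD lie within 0.5 kcal/mol of each other in the barrier, for each solvent. By charge is meant the IAO charge. The labelled atoms are the three chain nitrogens N1, N5 and N9 and the two alkene carbons C3 and C7; at them N1-C3 forms, N9-C7 forms, N1-N5 drops to a single bond and C3-C7 drops to a single bond. The labelled atoms bear 0.32 e less charge, whatever its sign, at the transition state than at the reactant end of the path. In every 100 steps computed alike whose labelled atoms bear over 0.10 e less charge, signs aside, at the transition state, acetonitrile in the conductor-like model lowers the barrier in 31, raises it in 34 and leaves it about the same in 35: this step belongs to the 35 with about the same barrier; in SMD acetonitrile leaves this step's barrier about the same.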